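`CC(=O)[C:1](C)=[CH2:5].O=[C:4]=[O:3]`

The forecaster saw the two structures, the bonds that change, the level and the medium. It saw no number from the calculation: no length, no energy, no charge. The drawing is simple enough for any bench chemist. C1 carries a methyl group and the acetyl group, and C5 is the bare methylene end of the double bond beside it. Partner A is `[CH2:5]=[C:1](C)C(C)=O`, which bears C1 and C5, and partner B is `O=[C:4]=[O:3]`, which bears O3 and C4. Two bonds form, C5-C4 and C1-O3, and a ring of four atoms closes. C1-C5 and C4-O3 each drop to a single bond.

The forecaster reasoned that a thermal closure of four centres has no favourable orbital route in a flat face-to-face approach. It expected the transition state to twist and stretch to get around that. Carbon dioxide was thought to resist any bending of its strongly bonded straight frame. Both costs should land in the barrier. The forecaster judged C5 the most accessible carbon and, mistakenly, the readiest to push electrons toward C4, though as the beta carbon of an enone C5 is the electrophilic end of the double bond. It concluded that C5-C4 should be the more advanced bond at the transition state. The forecaster argued that C1-O3 should lag and stay long, with a tertiary carbon meeting the weakly nucleophilic oxygen of carbon dioxide. The forecaster assumed that the whole reaction would be roughly even in electronic energy, with two pi bonds traded for two new bonds and a small ring created. From that it concluded that the transition state should sit at a middling degree of bond formation, in a central position along the path.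

Now for the computed structure, starting with the carbon-carbon bond. The optimised geometry has C5-C4 at 1.77 Å at the transition state. The forecast of 1.85 Å for C5-C4 came out 0.08 Å too long, which counts as a hit. For the carbon-oxygen bond, the calculation has C1-O3 at 2.18 Å. The forecast of 2.15 Å for C1-O3 came out 0.03 Å too short, which counts as a hit. For scale, the finished ring has C5-C4 at 1.53 Å at the product end of the path and C1-O3 at 1.47 Å.

How far have the bonds come in electronic terms? The charges are IAO charges and the bond orders are of Wiberg's kind, in the IAO basis, at B3LYP-D3(BJ)/def2-SVP. The two new bonds show a C5-C4 bond order of 0.58 at the transition state and a C1-O3 bond order of 0.17. The two drawn double bonds show a C1-C5 bond order of 1.26 and a C4-O3 bond order of 1.46. Measured against the full change, C5-C4 stands at 61% of its change in bond order, and C1-O3 stands at 19% of its change in bond order. On average the two forming bonds stand at 40% of their change in bond order, with a synchronicity of 0.47 at the transition state. The blind forecast that the transition state would be central does not hold: this is an early transition state.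

The orbitals of the separate partners come next. The gap from the HOMO of partner A to the LUMO of partner B at B3LYP-D3(BJ)/def2-SVP, 7.7 eV, is smaller than the gap from the HOMO of partner B to the LUMO of partner A at B3LYP-D3(BJ)/def2-SVP, 8.6 eV.

That leaves the energy bill for reaching the transition state. Barriers are counted from the separated molecules; unless something else is named they are given in electronic energy, in the gas phase, at ωB97M-V/def2-TZVP//B3LYP-D3(BJ)/def2-SVP. The 12.2 kcal/mol of electronic energy to distort partner A, the 38.7 kcal/mol of electronic energy to distort partner B and the electronic interaction energy of -4.5 kcal/mol between them add up to the barrier of 46.4 kcal/mol in electronic energy above the separated molecules at B3LYP-D3(BJ)/def2-SVP in the gas phase. The headline figure from the calculation is a 51.1 kcal/mol barrier in electronic energy above the separated molecules at ωB97M-V/def2-TZVP//B3LYP-D3(BJ)/def2-SVP in the gas phase. The blind forecast of 50.0 kcal/mol for the barrier in electronic energy above the separated molecules at ωB97M-V/def2-TZVP//B3LYP-D3(BJ)/def2-SVP in the gas phase came out 1.1 kcal/mol too low, which counts as a hit.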